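What barrier does the step `c1cc([C:11]2=[CH:7][CH2:5][CH:9]=[CH:2][CH2:1]2)ccn1>>c1cc(-[c:11]2[cH:1][cH:2][cH:9][cH:5][cH:7]2)ccn1.[H][H]` have, and what can be carried from it to a next step of its class? In the reactant `[CH:9]1=[CH:2][CH2:1][C:11](c2ccncc2)=[CH:7][CH2:5]1`, the reacting carbons C1 and C5 are the two methylene carbons of a six-membered ring, and each carries two hydrogens, H1 on C1 and H5 on C5 among them. C1 is bonded to C11, which carries a pyridine ring joined through the carbon opposite its nitrogen, and C5 is bonded to C7, the ring neighbour of C11. The step drawn here, read from left to right, is a loss of dihydrogen from a cyclohexa-1,4-diene to an arene. C1 is also bonded to C2, and C5 to C9; C7-C11 and C2-C9 are drawn double, and C1 and C5 stand opposite each other across the ring. H1-C1 and C5-H5 break, and H1-H5 forms, giving the dihydrogen `[H][H]`. The ring of `[cH:9]1[cH:2][cH:1][c:11](-c2ccncc2)[cH:7][cH:5]1` is a new benzene ring, in which C1 and C5 each bear one hydrogen and C1-C2, C1-C11, C5-C7, C9-C5, C7-C11 and C2-C9 are all aromatic bonds. Geometries from B3LYP-D3(BJ)/def2-SVP; on them electronic energies in the gas phase, barriers from the reactant at its lowest located minimum. At B3LYP-D3(BJ)/def2-SVP this step's barrier is 46.2 kcal/mol, at B3LYP-D3(BJ)/def2-TZVP 46.4 kcal/mol: a move by +0.2 kcal/mol. Over 100 steps of the class, computed alike, that change has a median of +0.4 kcal/mol; its middle eight tenths run from +0.2 kcal/mol to +0.6 kcal/mol: this step lies at the lower edge of that span. What carries over to a next step computed alike is the barrier at B3LYP-D3(BJ)/def2-SVP plus the class's median, with an allowance of 0.2 kcal/mol, as an estimate of the barrier at B3LYP-D3(BJ)/def2-TZVP: eight of ten or more of the counted steps lay inside. Taken as it is, this step's barrier at B3LYP-D3(BJ)/def2-SVP misses the one at B3LYP-D3(BJ)/def2-TZVP by 0.2 kcal/mol; with the median added the sum reads 46.6 kcal/mol and misses by 0.2 kcal/mol: within the allowance. This step is one of the 100 steps counted.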